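`C[C:9](C)=[O+:6][O-:5].O=[N+]([O-])c1ccc(C[NH2:7])cc1`

C9-N7, O5-H7 and N7-H7 are the bonds that have to be made or broken in `C[C:9](C)=[O+:6][O-:5].O=[N+]([O-])c1ccc(C[NH2:7])cc1>>C[C:9](C)([O:6][OH:5])[NH:7]Cc1ccc([N+](=O)[O-])cc1`. As drawn, from left to right, this step is an addition of an N-H bond across a carbonyl oxide. The left side holds two molecules. One is the carbonyl oxide, a chain of C9, O6 and O5 in which C9 carries two methyl groups, C9-O6 is drawn as a double bond, O6 bears a formal positive charge and the terminal O5 bears a formal negative charge. The other is para-nitrobenzylamine, a primary amine: N7 stands on a methylene group attached to a benzene ring, a nitro group occupies the ring position opposite that methylene group, and N7 carries two hydrogens, of which H7 is the reacting one. The right side holds a single molecule, an alpha-amino hydroperoxide. C9-N7 is the new bond that joins the two starting molecules, and it places the amine nitrogen on the former carbonyl carbon. N7-H7 breaks, which leaves N7 with one hydrogen as a secondary amine nitrogen. H7 now stands on the terminal oxygen, where O5-H7 forms. C9-O6 drops to a single bond. The formal charges on O6 and O5 are gone, and these two atoms are the neutral oxygens of the hydroperoxide group. C9 is now a saturated carbon that bears both the nitrogen and the hydroperoxide group. In this class two molecules become one; the level is B3LYP-D3(BJ)/def2-SVP in the gas phase, for geometries and harmonic frequencies too; each reaction energy is the difference between the separate, relaxed molecules of the two sides: what the product side has, less what the reactant side has; 298.15 K, every species an ideal gas at 1 atm; the entropy term means minus the temperature times the entropy of the product side less that of the reactant side, so lost entropy shows as a plus. The electronic reaction energy of this step, -42.9 kcal/mol, becomes -27.9 kcal/mol in free energy: the correction amounts to +15.0 kcal/mol. The entropy term alone comes to +12.3 kcal/mol: the product is one molecule where two moved and turned freely, and that motion is now vibration; zero-point energy and thermal enthalpy make up the other +2.7 kcal/mol of the correction. For the 30,148 computed steps of whatever class in which two molecules become one, the largest with 28 non-hydrogen atoms, +18.1 kcal/mol is the median correction, and from +16.0 kcal/mol to +19.8 kcal/mol lie four in five; so the rule by the count of molecules reads, for a step of no known class: its electronic reaction energy plus 18.1 kcal/mol, with 2.1 kcal/mol as the margin. That margin comes from the classes counted, most of them cycloadditions, and does not hold for every class: many steps that join two molecules add only about 15 kcal/mol. The 41 steps counted for this class have their median correction at +15.8 kcal/mol, and four in five of the corrections lie between +13.9 kcal/mol and +17.2 kcal/mol; this step's own correction lies inside that range. Knowing the class sharpens the estimate: add 15.8 kcal/mol to the electronic reaction energy of a further step to reach the one in free energy, margin 1.9 kcal/mol, that range's farthest reach from its median, which covers at least four in five of the counted steps; it is the correction's spread that the margin measures: how accurate the reaction energy is at this level is another matter. Here the rule by the count of molecules yields -24.8 kcal/mol and the calculation -27.9 kcal/mol: a gap of 3.1 kcal/mol, outside that rule's margin of 2.1 kcal/mol. With the class's median instead, -42.9 kcal/mol plus 15.8 kcal/mol makes -27.1 kcal/mol, 0.8 kcal/mol away from the computed -27.9 kcal/mol, inside the class's margin of 1.9 kcal/mol; the nearer estimate is the class's.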